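What changes in this rearrangement when a trifluoromethyl group is replaced by a cyanomethyl group?

Let us begin with the drawings. The trifluoromethyl member is drawn as `CC(C)(C)[S:8][O:3][CH2:2][C:7]#[C:4]C(F)(F)F>>CC(C)(C)[S@@:8](=[O:3])[C:4](C(F)(F)F)=[C:7]=[CH2:2]`, and the cyanomethyl member starts from `CC(C)(C)[S:8][O:3][CH2:2][C:7]#[C:4]CC#N`. In both, a tert-butyl group sits on S8, S8 is bonded to O3, O3 to the methylene carbon C2, and C2 to the alkyne carbon C7, whose triple bond runs to C4. The new bond C4-S8 forms and C2-O3 breaks. O3-S8 rises to a double bond, and so does C7-C2, while C4-C7 drops from a triple to a double bond. The group that varies stands on C4, an atom that gains a bond. In one member the carbon carrying three fluorines is attached straight to C4. In the other a methylene carbon stands between C4 and the cyano group.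

The forecaster reasoned that sulfur would act as the nucleophile and C4 as the electrophilic site. It reasoned that the barrier should respond to how electron-poor C4 would be. The forecaster expected the trifluoromethyl group to pull electron density strongly out of the alkyne. It expected the pull of the cyano group to be damped by the saturated carbon yet still appreciable. The forecaster concluded that the trifluoromethyl member would have the lower barrier, and it guessed a figure for the gap.

In the calculation, the level is ωB97M-V/def2-TZVP//B3LYP-D3(BJ)/def2-SVP in the gas phase, the energies are given in electronic energy and a barrier is counted from the reactant at its lowest located minimum, unless something else is named. On the order of the two barriers: the blind forecast that the trifluoromethyl member would have the lower barrier holds: the barrier in electronic energy above the reactant at its lowest located minimum at ωB97M-V/def2-TZVP//B3LYP-D3(BJ)/def2-SVP in the gas phase for the trifluoromethyl member, 13.3 kcal/mol, is lower than that for the cyanomethyl member, 18.6 kcal/mol. The blind forecast of 1.5 kcal/mol for the gap by which the trifluoromethyl member would lie below the other, both barriers taken in electronic energy above the reactant at its lowest located minimum at ωB97M-V/def2-TZVP//B3LYP-D3(BJ)/def2-SVP in the gas phase, came out 3.8 kcal/mol too small. Going from one member to the other, the barrier in electronic energy above the reactant at its lowest located minimum at ωB97M-V/def2-TZVP//B3LYP-D3(BJ)/def2-SVP in the gas phase of the cyanomethyl member lies 5.3 kcal/mol above that of the trifluoromethyl member. For the pair at the level of the geometries, the barrier in electronic energy above the reactant at its lowest located minimum at B3LYP-D3(BJ)/def2-SVP in the gas phase for the trifluoromethyl member, 15.4 kcal/mol, is lower than that for the cyanomethyl member, 19.2 kcal/mol.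

Now let us look inside each transition state, where the reacting atoms form a ring of five atoms. Before we read any bond there, note that the bond orders are of Wiberg's kind, in the IAO basis, at B3LYP-D3(BJ)/def2-SVP.

The group stands on C4. The next bond to ask about is C4-S8. In the optimised structures, the share of its change in bond order that C4-S8 has made at the transition state of the cyanomethyl member, 67%, is smaller than that at the transition state of the trifluoromethyl member, 83%. The bond that breaks is C2-O3, and for this one the share of its change in bond order that C2-O3 has made at the transition state of the trifluoromethyl member, 41%, and that at the transition state of the cyanomethyl member, 43%, are about the same. Within each member, at the transition state of the trifluoromethyl member, C2-O3 is less advanced than C4-S8, and C4-S8 is further along than C2-O3 at the transition state of the cyanomethyl member. Taking the two bonds jointly, the mean share of their change in bond order that the two forming and breaking bonds have made at the transition state of the cyanomethyl member, 55%, is smaller than that at the transition state of the trifluoromethyl member, 62%.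

How evenly do the two bonds change? The synchronicity at the transition state of the trifluoromethyl member, 0.66, is smaller than that at the transition state of the cyanomethyl member, 0.79. Where on the path does each saddle point stand? The transition state of the trifluoromethyl member is late, and the transition state of the cyanomethyl member is central. Where does the step end? The reaction energy in electronic energy between the reactant and the product, each at its lowest located minimum at ωB97M-V/def2-TZVP//B3LYP-D3(BJ)/def2-SVP in the gas phase for the trifluoromethyl member, -6.6 kcal/mol, and that for the cyanomethyl member, -6.6 kcal/mol, are about the same.

Does the share of its change that C4-S8 has made go along with the barrier in this pair?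

In this pair the lower barrier in electronic energy above the reactant at its lowest located minimum at ωB97M-V/def2-TZVP//B3LYP-D3(BJ)/def2-SVP in the gas phase goes with the larger share of its change in bond order that C4-S8 has made at the transition state.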